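Student: How high is the barrier when the hydroperoxy group of `O=C[C@H](O)OO` moves over to the aldehyde carbon while an epoxide closes, and what does the saddle point look like?

Tutor: Let us begin with what a forecaster could see, and what not. It had the two drawn structures, `O[O:8][C@@H:2](O)[CH:3]=[O:6]` and `O[O:8][C@H:3]1[O:6][C@@H:2]1O`, the list of changing bonds, the method and the medium. It had no energy, no distance and no bond order. From the drawings anyone can read the following. C2 carries a hydroxy group and the hydroperoxy group through O8, and its neighbour C3 is the aldehyde carbon, doubly bonded to O6. In the product O8 sits on C3, and O6 bridges C2 and C3 in a three-membered ring. So C3-O8 forms, C2-O6 forms, C2-O8 breaks, and C3-O6 drops to a single bond. The reacting atoms C2, C3, O6 and O8 make up the ring of four atoms at the saddle point.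

The forecaster reasoned that the migrating oxygen would have to pass through a bridged arrangement over the two carbons. It reasoned that no catalyst or outside nucleophile would help, so the carbonyl oxygen should attack C2 just as O8 leaves. The forecaster argued that giving up the carbon-oxygen double bond for an epoxide should place the product above the reactant, and that the saddle point should therefore lie toward the product side. From this it expected a high barrier for a rearrangement of several bonds in a closed-shell molecule. The forecaster pictured C2-O6 as stretched but approaching its epoxide length, and it pictured C2-O8 as pulled out beyond a normal single bond.

Now to the calculation, geometry to begin with. At the start the optimised structure has a C2-O8 distance of 1.40 Å at the reactant end of the path. The saddle point, marked by a single imaginary frequency of 314i cm-1, shows a C2-O8 distance of 2.24 Å at the transition state. On that distance, the forecast of 2.02 Å for C2-O8 came out 0.22 Å too short. The ring-closing contact comes next: the optimised saddle point has a C2-O6 distance of 2.26 Å, against a C2-O6 distance of 1.44 Å at the product end of the path. The blind forecast of 1.78 Å for C2-O6 at the transition state came out 0.48 Å too short. The third bond is where O8 lands, and there the geometry has a C3-O8 distance of 1.58 Å.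

How far has each bond come? A word on terms: by bond order is meant the Wiberg bond order in the IAO basis, by charge the IAO charge, at B3LYP-D3(BJ)/def2-SVP. By that count C2-O8 has made 86% of its change in bond order at the transition state, and C3-O8 has made 66% of its change in bond order. For the epoxide closure, C2-O6 has made 21% of its change in bond order. Over all of them, the three forming and breaking bonds have made 58% of their change in bond order on average. As for where the saddle point lies along the way, the blind forecast that the transition state would be late does not hold: this is a central transition state.

That leaves the height. The convention is this: what follows is electronic energy at M06-2X/def2-TZVP on geometries from B3LYP-D3(BJ)/def2-SVP in the gas phase wherever nothing else is named, with each barrier counted from the minimum at the reactant end of the path. The product end lies at a reaction energy of 17.6 kcal/mol in electronic energy between the minima at the two ends of the path at M06-2X/def2-TZVP//B3LYP-D3(BJ)/def2-SVP in the gas phase. The climb itself comes out as a 59.4 kcal/mol barrier in electronic energy above the minimum at the reactant end of the path at M06-2X/def2-TZVP//B3LYP-D3(BJ)/def2-SVP in the gas phase. Regarding this height, the blind forecast of 52.0 kcal/mol for the barrier in electronic energy above the minimum at the reactant end of the path at M06-2X/def2-TZVP//B3LYP-D3(BJ)/def2-SVP in the gas phase came out 7.4 kcal/mol too low.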